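`[cH:9]1[cH:7][n:8][n:11][cH:1][n:2]1.CCS[CH:10]=[CH2:6]`

Notes to self on this step. Two bonds have to be made, C7-C10 and C1-C6, and none has to be broken outright. The step as drawn: `[cH:9]1[cH:7][n:8][n:11][cH:1][n:2]1.CCS[CH:10]=[CH2:6]>>CCS[C@H:10]1[C@@H:7]2[CH:9]=[N:2][C@@H:1]([N:11]=[N:8]2)[CH2:6]1`. As drawn, from left to right, this step is a Diels-Alder reaction of an azine with an alkene or allene.

The partner on the left, `[cH:9]1[cH:7][n:8][n:11][cH:1][n:2]1`, is a six-membered ring of three carbons and three nitrogens. Walking round it: C9, C7, N8, N11, C1, N2, and back to C9. C7 and C1 sit opposite each other, with N8 and N11 on one side and C9 and N2 on the other. In `[CH2:6]=[CH:10]SCC`, C10 carries the sulfur with its ethyl group, and C6 is a methylene end. So C7 picks up C10 and C1 picks up C6, and the ring gets a new bridge across it. The product, `CCS[C@@H:10]1[CH2:6][C@H:1]2[N:2]=[CH:9][C@@H:7]1[N:8]=[N:11]2`, has C7 and C1 joined by three bridges of two atoms each: N8 and N11, C9 and N2, C10 and C6. Reading the drawing, N8-N11 rises to a double bond, C9-N2 rises to a double bond, and C10-C6 drops to a single bond. C7-N8, N11-C1, C9-C7 and C1-N2 each drop to a single bond.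

Conventions for the rest: the setting, unless another is named: electronic energy, B3LYP-D3(BJ)/def2-SVP, the gas phase, with a barrier measured from the complex of the two partners. One more: by bond order is meant the Wiberg bond order in the IAO basis.

Look at C7 and C1 and their distances to C10 and C6. At 1% of the stretch of the path in which the bonds change, the electronic energy at B3LYP-D3(BJ)/def2-SVP in the gas phase is 9.0 kcal/mol above the complex of the two partners, with C7-C10 at 2.77 Å (bond order 0.04), C1-C6 at 2.53 Å (0.06). The path runs in one stage.

Where does the transition state lie? The transition state comes at 50% of the stretch of the path in which the bonds change. How high is it? The calculation finds a 24.6 kcal/mol barrier in electronic energy above the complex of the two partners at B3LYP-D3(BJ)/def2-SVP in the gas phase. Beside it stands a 27.1 kcal/mol barrier in electronic energy above the complex of the two partners at ωB97M-V/def2-TZVP//B3LYP-D3(BJ)/def2-SVP in the gas phase.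

How far have the bond changes come at that saddle point? Judged by how far the bond changes have come at the transition state, 42% on average (under 40% early, over 60% late), the transition state is central; the per cent of the stretch says where it lies on the way, which is another measure. Which of the two new bonds has come further at the transition state? At the transition state, C1-C6 is further along than C7-C10. And do C7-C10 and C1-C6 change together or one after the other? Along the path C7-C10 lags behind C1-C6. In numbers, C1-C6 reaches half of its change at 48% of the stretch of the path in which the bonds change, and C7-C10 reaches half of its change at 65% of that stretch.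

Back to C7, C1, C10 and C6. At 95% of the stretch of the path in which the bonds change, the electronic energy at B3LYP-D3(BJ)/def2-SVP in the gas phase is 3.4 kcal/mol above the complex of the two partners, with C7-C10 at 1.79 Å (bond order 0.82), C1-C6 at 1.58 Å (0.92). The point at 95% of that stretch is not the path's end: its energy stands 8.9 kcal/mol above the minimum at the product end of the path. The step has a reaction energy of -5.5 kcal/mol in electronic energy between the minima at the two ends of the path at B3LYP-D3(BJ)/def2-SVP in the gas phase.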